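`C[C:8](=[O:4])[N:3](c1cccnc1)[Si:2](C)(C)C>>C/[C:8]([O:4][Si:2](C)(C)C)=[N:3]\c1cccnc1`

`C[C:8](=[O:4])[N:3](C(F)F)[Si:2](C)(C)C>>C/[C:8]([O:4][Si:2](C)(C)C)=[N:3]\C(F)F`

One class holds both reactions shown: taken from left to right as drawn, either one is a 1,3-shift of a silyl group from nitrogen to oxygen.

The single change between the two reactions is the group on N3: a 3-pyridyl ring in the 3-pyridyl member, a difluoromethyl group in the difluoromethyl member. On the left-hand side of each reaction stands an amide in which C8 carries a methyl group and a double bond to O4, while N3 is bonded to C8, to the silicon Si2 of the trimethylsilyl group, and to the changed group. On the right-hand side the trimethylsilyl group stands on O4, and N3 is bonded to C8 and to the changed group alone. In both members the Si2-O4 bond forms and the Si2-N3 bond breaks. C8-O4 drops to a single bond, and N3-C8 rises to a double bond. The changed group sits directly on N3, an atom whose bonds change, on the left-hand side and on the right-hand side alike. In the 3-pyridyl member, N3 is bonded to a ring carbon, and the ring nitrogen stands three bonds from N3. In the difluoromethyl member, N3 is bonded to the carbon that bears two fluorine atoms, which stand two bonds from N3.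

Two reaction energies within 1.0 kcal/mol of each other are too close to call; otherwise the more negative one is named as the lower; what is compared throughout is the electronic reaction energy in the gas phase; the four numbers rest on the structures optimised at B3LYP-D3(BJ)/def2-SVP; one definition serves both members: right-hand side less left-hand side, taken between the reactant and the product, each at its lowest located minimum. The 3-pyridyl member's reaction energy at B3LYP-D3(BJ)/def2-SVP amounts to 1.8 kcal/mol, the difluoromethyl member's to 3.5 kcal/mol; the two differ by 1.7 kcal/mol, with the 3-pyridyl member the lower. The reaction energies at ωB97M-V/def2-TZVP are 0.4 kcal/mol (the 3-pyridyl member) and 1.1 kcal/mol (the difluoromethyl member); neither is named as the lower, since 0.7 kcal/mol is too close to call. Subtracting the 3-pyridyl member's reaction energy from the difluoromethyl member's gives the energy of a formal exchange: the difluoromethyl member's reaction forwards, the 3-pyridyl member's backwards. From B3LYP-D3(BJ)/def2-SVP to ωB97M-V/def2-TZVP, -1.4 kcal/mol is the shift of the 3-pyridyl member's reaction energy and -2.4 kcal/mol that of the difluoromethyl member's; with its sign, the difference is +1.7 kcal/mol before and +0.7 kcal/mol after the change, 1.0 kcal/mol apart. From 171 reactions of this class 244 pairs were formed and counted: the median sizes are 1.8 kcal/mol for the shift of a reaction energy and 0.4 kcal/mol for the change of a difference; in eight pairs out of ten the change stays at 0.8 kcal/mol or less; a lower member can be named at B3LYP-D3(BJ)/def2-SVP in 119 pairs: at ωB97M-V/def2-TZVP the same member is lower in 87, the other in 1, and the call is too close in 31; this pair was itself counted. If the pair is a new one of this class, the difference at ωB97M-V/def2-TZVP can be put equal to the one at B3LYP-D3(BJ)/def2-SVP, a rule that is off by 0.8 kcal/mol or less eight times out of ten; of the 119 ranked pairs the ranking survives in 87; for a single reaction energy the median shift is 1.8 kcal/mol, two times the difference's 0.4 kcal/mol or more; the counts compare one setting with the other and give no verdict on either level. Held against that rule, this pair's difference changes by 1.0 kcal/mol, outside the rule's 0.8 kcal/mol; the ranking that can be given at B3LYP-D3(BJ)/def2-SVP, with the 3-pyridyl member lower, is too close to call at ωB97M-V/def2-TZVP.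

How often such an estimate holds was counted on some computed cases of the class; for further cases it may hold less often.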